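The forecaster could see the drawn structures and the bonds that change, but it could see no number of the calculation. The step as drawn is `CC(C)/[CH:6]=[S+:5]/[O-:1].C[C:4](C)=[CH:7]CC#N>>CC(C)[C@@H:6]1[S:5][O:1][C@H:7](CC#N)[C:4]1(C)C`. The step drawn here, read from left to right, is a 1,3-dipolar cycloaddition of a sulfine (a thiocarbonyl oxide) to an alkene. Partner A is `CC(C)/[CH:6]=[S+:5]/[O-:1]`, which bears O1, S5 and C6, and partner B is `C[C:4](C)=[CH:7]CC#N`, which bears C4 and C7.

In partner A, S5 stands between C6, which carries an isopropyl group, and O1, which carries the formal negative charge. In partner B, C4 bears two methyl groups, and C7 bears the cyanomethyl group and a hydrogen. Two bonds form, C6-C4 and O1-C7, and they close a five-membered ring of C6, S5, O1, C7 and C4.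

The forecaster reasoned that C7 would be the accessible alkene carbon. It reasoned that O1 would attack C7 while positive charge gathered at the tertiary carbon C4. It expected a rather short O1-C7 distance at the transition state. It expected C6-C4 to lag strongly, since that bond would join a carbon bearing an isopropyl group to a carbon already doubly substituted. The forecaster expected a long C6-C4 distance to go with that. For the barrier, the forecaster judged sulfines to be only moderately reactive. It assumed the alkene to be unactivated apart from its alkyl groups. It reasoned that building a quaternary carbon beside the isopropyl-bearing centre would cost energy already at the transition state. The forecaster inferred from these points a value for the barrier above the complex of the two partners. It reasoned that one bond well advanced and the other barely begun would put the transition state midway, so it judged the transition state central.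

Now to the calculation. The path there is the endo one, and the path has a single stage. The motion across the saddle point comes with a single imaginary frequency of 429i cm-1. Of the stretching of the two forming bonds in the imaginary mode, C6-C4 makes up 56%.

A chemist looks at the new ring next. The finished ring has C6-C4 measuring 1.56 Å at the product end of the path, and the saddle point has C6-C4 measuring 2.24 Å at the transition state. The forecast of 2.55 Å for C6-C4 came out 0.31 Å too long. On the oxygen side, the finished ring has O1-C7 measuring 1.42 Å at the product end of the path, and the saddle point has O1-C7 measuring 2.12 Å at the transition state. The forecast of 2.05 Å for O1-C7 came out 0.07 Å too short, which counts as a hit.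

Distances tell only part of the story, and the bonds themselves come next. For these, bond orders are Wiberg bond orders in the IAO basis and charges are IAO charges, at B3LYP-D3(BJ)/def2-SVP. The saddle point carries C6-C4 with a bond order of 0.38 at the transition state and O1-C7 with a bond order of 0.33. The other ring bonds stand as C6-S5 with a bond order of 1.29, C4-C7 with a bond order of 1.44 and S5-O1 with a bond order of 1.12. On average the two forming bonds stand at 37% of their change in bond order. The blind forecast that the transition state would be central does not hold: the transition state is early.

Charge also crosses between the molecules at this point: partner B has given up 0.10 e of charge at the transition state, and partner A has taken up 0.10 e of charge at the transition state. As for the frontier orbitals, the gap from the HOMO of partner A to the LUMO of partner B at B3LYP-D3(BJ)/def2-SVP, 6.5 eV, is larger than the gap from the HOMO of partner B to the LUMO of partner A at B3LYP-D3(BJ)/def2-SVP, 5.2 eV.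

That leaves the cost of the step. What follows is free energy (harmonic, 1 M) at ωB97X-D/def2-TZVP on geometries from B3LYP-D3(BJ)/def2-SVP in the gas phase wherever nothing else is named, with each barrier counted from the complex of the two partners. On the price of bending the two molecules, the electronic distortion energy of partner A at B3LYP-D3(BJ)/def2-SVP in the gas phase, 15.1 kcal/mol, is larger than that of partner B, 10.9 kcal/mol. Set against that bill stands an electronic interaction energy of -17.5 kcal/mol between the two distorted partners at the transition state at B3LYP-D3(BJ)/def2-SVP in the gas phase. For the step as a whole, the calculation has a reaction energy in free energy (harmonic, 1 M) between the minima at the two ends of the path at ωB97X-D/def2-TZVP//B3LYP-D3(BJ)/def2-SVP in the gas phase that comes to -15.0 kcal/mol. One figure for the climb is an 8.4 kcal/mol barrier in electronic energy above the separated molecules at B3LYP-D3(BJ)/def2-SVP in the gas phase. The figure a chemist wants for the climb is a 32.9 kcal/mol barrier in free energy (harmonic, 1 M) above the complex of the two partners at ωB97X-D/def2-TZVP//B3LYP-D3(BJ)/def2-SVP in the gas phase. The blind forecast of 27.5 kcal/mol for the barrier in free energy (harmonic, 1 M) above the complex of the two partners at ωB97X-D/def2-TZVP//B3LYP-D3(BJ)/def2-SVP in the gas phase came out 5.4 kcal/mol too low.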